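Looking at `FC(F)(F)[C:4]#[N+:3][O-:9].CC(=O)O[C:6]1=[CH:1]CCC1>>CC(=O)O[C@:6]12CCC[C@H:1]1[O:9][N:3]=[C:4]2C(F)(F)F`, the forecaster reasoned that the trifluoromethyl group on C4 should make that carbon the electrophilic end of its molecule. As drawn, from left to right, this step is a 1,3-dipolar cycloaddition of a nitrile oxide to an alkene. Partner A is `[O-:9][N+:3]#[C:4]C(F)(F)F`, which bears N3, C4 and O9, and partner B is `CC(=O)O[C:6]1=[CH:1]CCC1`, which bears C1 and C6.

The drawing can be read atom by atom. C4 carries the trifluoromethyl group and is bonded to N3, which is bonded to O9. C6 carries the oxygen of the ester group and stands in the ring next to C1, which carries one hydrogen. Two bonds form, C4-C6 and O9-C1, and the ring that closes runs through C4, C6, C1, O9 and N3. C6-C1 drops to a single bond, and C4-N3 is drawn triple on the left and double on the right.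

The forecaster reasoned that the trifluoromethyl group would pull down the frontier orbitals of partner A. It reasoned that the pairing of that LUMO with the HOMO of partner B should be the main interaction, and that this should ease the addition. The forecaster thought that the new quaternary centre at C6 should add some resistance. It reasoned that the main orbital overlap would lie between C4 and C6, so that C4-C6 should be somewhat the shorter of the two forming bonds at the transition state. The forecaster thought that the substitution at C6 should keep the two lengths close. The forecaster assumed that a free-energy barrier counted from the complex would carry an entropic penalty on top of the electronic one. The forecaster judged that the transition state would be early, because both forming bonds should still be long at that point.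

In the calculation, the path has a single stage. For the energies that come next, the setting, unless another is named: free energy (low modes after Grimme, 1 M), ωB97M-V/def2-TZVP//B3LYP-D3(BJ)/def2-SVP, the gas phase, with a barrier measured from the complex of the two partners. How high does the step stand? A first figure for the climb is a barrier of 6.2 kcal/mol at B3LYP-D3(BJ)/def2-SVP in the gas phase, in electronic energy, above the separated molecules. At issue is a barrier of 19.9 kcal/mol at ωB97M-V/def2-TZVP//B3LYP-D3(BJ)/def2-SVP in the gas phase, in free energy (low modes after Grimme, 1 M), above the complex of the two partners. The blind forecast of 17.5 kcal/mol for the barrier in free energy (low modes after Grimme, 1 M) above the complex of the two partners at ωB97M-V/def2-TZVP//B3LYP-D3(BJ)/def2-SVP in the gas phase was 2.4 kcal/mol too low. Past the saddle point, the path ends with a -47.7 kcal/mol reaction energy at ωB97M-V/def2-TZVP//B3LYP-D3(BJ)/def2-SVP in the gas phase, in free energy (low modes after Grimme, 1 M), between the minima at the two ends of the path.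

What does reshaping the two molecules cost? Here the electronic distortion energy of partner A at B3LYP-D3(BJ)/def2-SVP in the gas phase, 19.9 kcal/mol, is larger than that of partner B, 6.5 kcal/mol. Set beside these costs stands an electronic interaction energy of -20.3 kcal/mol between the two distorted partners at the transition state at B3LYP-D3(BJ)/def2-SVP in the gas phase.

Now the geometry of the saddle point. The optimised structure has C4-C6 measuring 2.24 Å at the transition state. The forecast of 2.20 Å for C4-C6 was 0.04 Å too short, which counts as a hit. On the oxygen side, the structure has O9-C1 measuring 2.38 Å. The forecast of 2.35 Å for O9-C1 was 0.03 Å too short, which counts as a hit. The closed ring has C4-C6 measuring 1.51 Å at the product end of the path and O9-C1 measuring 1.45 Å.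

How far have the bonds come? Bond orders are Wiberg bond orders in the IAO basis and charges are IAO charges, at B3LYP-D3(BJ)/def2-SVP. Between the two molecules, partner B has given up 0.11 e of charge at the transition state, and partner A has taken up 0.11 e of charge at the transition state. The new contacts show a C4-C6 bond order of 0.28 at the transition state and an O9-C1 bond order of 0.21. The bonds already present show a C4-N3 bond order of 2.05, a C6-C1 bond order of 1.54 and an O9-N3 bond order of 1.47. Expressed as progress, C4-C6 stands at 29% of its change in bond order, and O9-C1 stands at 23% of its change in bond order. On average the two forming bonds stand at 26% of their change in bond order. The blind forecast that the transition state would be early holds: this is an early transition state.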